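`C[C:9]1(C)[CH:1]=[CH:8][C:3](C2CCC2)=[CH:7][S:5]1`

Let me read the drawing. The saturated ring carbon C9 carries two methyl groups and is bonded directly to the sulfur S5. On the other side of the sulfur sits C7, which bears one hydrogen. Its neighbour C3 carries a cyclobutyl group. C1 and C8 bear one hydrogen each. The ring of the reactant has six atoms, five carbons and a sulfur. Here is the step: `C[C:9]1(C)[CH:1]=[CH:8][C:3](C2CCC2)=[CH:7][S:5]1>>C[C:9](C)=[CH:1]/[CH:8]=[C:3](/C1CCC1)[CH:7]=[S:5]`. The step drawn here, read from left to right, is a six-electron ring opening of a 2H-thiopyran, in which the bond from sulfur to the saturated ring carbon breaks, to an open-chain thiocarbonyl compound with a cis middle double bond.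

I go through the bonds from the two drawings. S5-C9 breaks. S5-C7 rises to a double bond. C9-C1 rises to a double bond, and C8-C3 rises to a double bond. C1-C8 drops to a single bond, and C3-C7 drops to a single bond. In the open chain, S5 is bonded to C7 alone, and C9 stands at the far end with its two methyl groups. The cyclobutyl group stays on C3.

How high is the saddle point on the way out of the ring? Which number do I call the barrier once the kind of energy changes? Does the open chain lie above or below the ring?

I fix my reference now: the setting, unless another is named: electronic energy, ωB97M-V/def2-TZVP//B3LYP-D3(BJ)/def2-SVP, the gas phase; a barrier is measured from the reactant at its lowest located minimum. The ring opening faces a 32.7 kcal/mol barrier above the reactant at its lowest located minimum, in electronic energy at ωB97M-V/def2-TZVP//B3LYP-D3(BJ)/def2-SVP in the gas phase. Zero-point energy comes next, and the step shows a 31.2 kcal/mol barrier above the reactant at its lowest located minimum, in electronic energy with zero-point energy at ωB97M-V/def2-TZVP//B3LYP-D3(BJ)/def2-SVP in the gas phase. Enthalpy is the following kind, and here I write a 31.3 kcal/mol barrier above the reactant at its lowest located minimum, in enthalpy at ωB97M-V/def2-TZVP//B3LYP-D3(BJ)/def2-SVP in the gas phase.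

The free energy of activation is the difference in Gibbs free energy between the saddle point and the reactant at a given temperature and standard state. With harmonic modes, the step has a 30.9 kcal/mol barrier above the reactant at its lowest located minimum, in free energy (harmonic, 1 atm) at ωB97M-V/def2-TZVP//B3LYP-D3(BJ)/def2-SVP in the gas phase. Now the low modes: Grimme's treatment gives the step a 30.9 kcal/mol barrier above the reactant at its lowest located minimum, in free energy (low modes after Grimme, 1 atm) at ωB97M-V/def2-TZVP//B3LYP-D3(BJ)/def2-SVP in the gas phase. The standard state remains. With harmonic modes, I write a 30.9 kcal/mol barrier above the reactant at its lowest located minimum, in free energy (harmonic, 1 M) at ωB97M-V/def2-TZVP//B3LYP-D3(BJ)/def2-SVP in the gas phase. With Grimme's treatment, I write a 30.9 kcal/mol barrier above the reactant at its lowest located minimum, in free energy (low modes after Grimme, 1 M) at ωB97M-V/def2-TZVP//B3LYP-D3(BJ)/def2-SVP in the gas phase.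

Now I turn to where the step leads. The step carries a reaction energy of 19.4 kcal/mol between the minima at the two ends of the path, in electronic energy at B3LYP-D3(BJ)/def2-SVP in the gas phase. The opening shows a reaction energy of 25.6 kcal/mol between the minima at the two ends of the path, in electronic energy at ωB97M-V/def2-TZVP//B3LYP-D3(BJ)/def2-SVP in the gas phase.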